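Two bonds have to be made in `FC(F)[C:1]#[N+:9][S-:3].c1coc([CH:4]=[O:5])n1>>FC(F)[C:1]1=[N:9][S:3][C@H:4](c2ncco2)[O:5]1`: C1-O5 and S3-C4. Two more bonds are drawn differently on the two sides. C1-N9 is drawn triple on the left and double on the right. O5-C4 is drawn double on the left and single on the right. The step drawn here, read from left to right, is a 1,3-dipolar cycloaddition of a nitrile sulfide to a carbonyl group.

Take nothing on trust, and read the atoms one at a time. C1 carries the difluoromethyl group, and its other neighbour is N9. N9 bears a formal plus charge, and S3, at the other end of the chain C1-N9-S3, bears a formal minus charge. In the second partner, C4 is the carbonyl carbon. It is bound to O5 and to a hydrogen, and it is attached to a five-membered ring that holds one oxygen and one nitrogen. That ring is drawn alike on both sides of the arrow. O5 has to reach C1, and C4 has to reach S3, so the chain closes onto the carbonyl group. The right-hand side holds a new five-membered ring as well. A drawing gives no distances and no energies, and a sceptic takes none from it.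

The path has a single stage. For the energies to come, unless something else is named, barriers are counted from the complex of the two partners and given in electronic energy, in the gas phase, at B3LYP-D3(BJ)/def2-SVP. Charges are IAO charges and bond orders are Wiberg bond orders in the IAO basis.

How long are C1-O5 and S3-C4 on the climb, and where does the energy stand there? In the calculation, 26% into the stretch of the path in which the bonds change, the electronic energy at B3LYP-D3(BJ)/def2-SVP in the gas phase stands at 9.3 kcal/mol above the complex of the two partners; C1-O5 is 2.14 Å long (bond order 0.14), S3-C4 is 2.80 Å long (0.17).

Where, along the making of C1-O5 and S3-C4, does the transition state lie? On the computed path, 41% of the stretch of the path in which the bonds change lies before the transition state.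

What does it cost to bring O5 onto C1 and S3 onto C4? The calculation gives a barrier of 11.4 kcal/mol at B3LYP-D3(BJ)/def2-SVP in the gas phase, in electronic energy, above the complex of the two partners. Beside it stands a barrier of 10.8 kcal/mol at ωB97M-V/def2-TZVP//B3LYP-D3(BJ)/def2-SVP in the gas phase, in electronic energy, above the complex of the two partners.

How far have the bond changes around C1, S3, C4 and O5 come at that saddle point? Judged by how far the bond changes have come at the transition state, 32% on average (under 40% early, over 60% late), the transition state is early; the per cent of the stretch says where it lies on the way, which is another measure.

What has become of C1-O5 and S3-C4 on the way down? In the computed path, 98% into the stretch of the path in which the bonds change, the electronic energy at B3LYP-D3(BJ)/def2-SVP in the gas phase stands at 17.8 kcal/mol below the complex of the two partners; C1-O5 is 1.38 Å long (bond order 1.00), S3-C4 is 2.05 Å long (0.83).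

From the point at 98% of that stretch the energy has 4.9 kcal/mol yet to fall to the minimum at the product end of the path. The step has a -22.7 kcal/mol reaction energy at B3LYP-D3(BJ)/def2-SVP in the gas phase, in electronic energy, between the minima at the two ends of the path. For steps of this kind the more reliable ωB97M-V/def2-TZVP puts the reaction energy about 13 kcal/mol lower than B3LYP-D3(BJ)/def2-SVP does, which would make it about -36 kcal/mol for this step.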